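The bonds to be made and broken are named by the atom labels of `N/[N:3]=[NH+:2]\[CH-:5]N.C[CH2:8]C>>C[CH:8](C)[CH:5](N)[NH:2][NH:3]N`. A carbon-carbon bond forms, a hydrogen-nitrogen bond forms, a carbon-hydrogen bond breaks and a nitrogen-nitrogen double bond becomes a single bond: this pattern the step shares with the other members of its class, steps that start from two molecules, all from a public data set, all recomputed alike. In the steps of one class the same bonds change and the same ones share an atom; the members have at most 9 non-hydrogen atoms.

One reactant, `N[CH-:5]/[NH+:2]=[N:3]\N`, is an open chain of five heavy atoms, four of them nitrogen. C5 is the one carbon; it bears an amino group and one hydrogen, and it carries a formal negative charge. N2, bonded to C5, bears one hydrogen and carries a formal positive charge, and the molecule as a whole is neutral. N3, doubly bonded to N2, bears an amino group and no hydrogen. The other reactant, `C[CH2:8]C`, is propane: C8 is its central carbon, with two methyl groups, and H8 is one of the two hydrogens on C8. In the step, C5-C8 forms, C8-H8 breaks and N3-H8 forms, with H8 passing from C8 to N3. N2-N3 drops to a single bond. At the saddle point the reacting atoms C5, N2, N3, H8 and C8 form a ring of five atoms. The product, `C[CH:8](C)[CH:5](N)[NH:2][NH:3]N`, carries no formal charge; C5 now bears C8, with its two methyl groups, beside its amino group, and N3 bears the former H8 beside its amino group.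

Geometries from B3LYP-D3(BJ)/def2-SVP; on them electronic energies in the gas phase, barriers from the separated molecules. This step's barrier reads 34.5 kcal/mol at B3LYP-D3(BJ)/def2-SVP and 36.6 kcal/mol at ωB97M-V/def2-TZVP, a move by +2.1 kcal/mol. Among the 44 steps of its class computed alike the median move is +2.3 kcal/mol; between +0.8 kcal/mol and +4.4 kcal/mol lie eight of ten: this step lies inside that span. Take the barrier at B3LYP-D3(BJ)/def2-SVP of a next step computed alike and add the median of its class; the barrier at ωB97M-V/def2-TZVP should lie within 2.1 kcal/mol of that: eight of ten or more of the counted steps lay inside. This step itself: 34.5 kcal/mol at B3LYP-D3(BJ)/def2-SVP against 36.6 kcal/mol at ωB97M-V/def2-TZVP, 2.1 kcal/mol apart; with the median added 36.8 kcal/mol, 0.2 kcal/mol apart: within the allowance. The 44 steps counted include this step.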